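`[N-:5]=[N+:1]=[O:6].CCC/[CH:3]=[CH:2]\C`

At the saddle point the bonds change in a ring of five reacting atoms, O6, N1, N5, C2 and C3, in the reaction drawn as `[N-:5]=[N+:1]=[O:6].CCC/[CH:3]=[CH:2]\C>>CCC[C@@H:3]1[O:6][N:1]=[N:5][C@@H:2]1C`. As drawn, from left to right, this step is a 1,3-dipolar cycloaddition of nitrous oxide to an alkene. Nitrous oxide, `[N-:5]=[N+:1]=[O:6]`, is a chain of three atoms: terminal nitrogen N5 carries the formal negative charge, central nitrogen N1 carries the formal positive charge, and O6 stands at the other end, doubly bonded to N1. The alkene, `CCC/[CH:3]=[CH:2]\C`, is an open chain with a cis double bond between C3 and C2; C2 bears a methyl group, C3 bears a propyl group, and each carries one hydrogen. Two bonds form, O6-C3 and N5-C2. O6-N1 drops to a single bond, and C3-C2 drops to a single bond. In the product, `CCC[C@@H:3]1[O:6][N:1]=[N:5][C@@H:2]1C`, the new bonds close a neutral ring, with C3 now bearing O6 and C2 now bearing N5, each carbon a stereocentre. B3LYP-D3(BJ)/def2-SVP for energies, geometries and harmonic frequencies alike, ideal gases at 298.15 K and 1 atm each; in this class two molecules meet at the saddle point, and barriers count from the separated molecules. Three terms lead from the electronic barrier to the free energy of activation: zero-point energy, thermal enthalpy, and minus the temperature times the entropy, each as a change. A barrier of 34.4 kcal/mol in free energy stands beside this step's electronic barrier of 22.3 kcal/mol: the correction is +12.1 kcal/mol. By itself the entropy term is +12.0 kcal/mol: two molecules that moved freely are one unit at the saddle point, and that motion is now vibration. 284 of this class's steps give a median correction of +12.1 kcal/mol; their middle four fifths span +11.7 kcal/mol to +12.7 kcal/mol; the step told here lies inside that range. On a further step of the class add 12.1 kcal/mol to the electronic barrier and keep a margin of 0.6 kcal/mol: that held in at least four of five counted steps. For this step the sum is 34.4 kcal/mol, the computed barrier 34.4 kcal/mol: a gap of 0.0 kcal/mol, inside the margin.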